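What could the forecaster see, and what not? It saw the structures, the bonds that change, the level and the medium; it saw no number of the calculation. The step as drawn is `CC(C)/[CH:3]=[S+:9]/[O-:2].c1coc([CH:6]=[CH2:4])c1>>CC(C)[C@@H:3]1[S:9][O:2][C@@H:6](c2ccco2)[CH2:4]1`. The step drawn here, read from left to right, is a 1,3-dipolar cycloaddition of a sulfine (a thiocarbonyl oxide) to an alkene. Partner A is `CC(C)/[CH:3]=[S+:9]/[O-:2]`, which bears O2, C3 and S9, and partner B is `[CH2:4]=[CH:6]c1ccco1`, which bears C4 and C6. The drawing shows C3-C4 and O2-C6 as the two new bonds, and the product carries a five-membered ring in which S9 is bonded to O2.

What can be argued from this alone? The forecaster reasoned that the furyl group on C6 would make C4 the nucleophilic end of the alkene. It reasoned that C3 would be the electrophilic end of the dipole and that O2 would be the nucleophilic one. The forecaster concluded that C3-C4 should be the closer contact at the saddle point. It reasoned that O2-C6 would stay considerably longer, because the oxygen would approach a carbon already stabilised by the furyl ring. The forecaster guessed a figure for the barrier from this match of ends. It concluded that the transition state should lie early, with one bond partly formed and the other hardly begun.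

Each of those claims needs a number. Is there a real saddle point to measure? The optimised structure has a single imaginary frequency of 351i cm-1, and the path runs in one stage. It is the exo saddle point.

Start with the contact between the two carbons: the saddle point has a C3-C4 distance of 2.09 Å at the transition state. The forecast of 2.20 Å for C3-C4 is 0.11 Å longer than the calculated value and counts as a hit. The oxygen contact needs the same check, and the optimised structure has an O2-C6 distance of 2.47 Å. The forecast of 2.60 Å for O2-C6 is 0.13 Å longer than the calculated value and counts as a hit. For scale, the product holds a C3-C4 distance of 1.53 Å at the product end of the path and an O2-C6 distance of 1.44 Å.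

A distance alone is thin evidence, so a second measure is needed. Bond orders are Wiberg bond orders in the IAO basis and charges are IAO charges, at B3LYP-D3(BJ)/def2-SVP. The saddle point shows a bond order of 0.45 for C3-C4 at the transition state and a bond order of 0.20 for O2-C6. What of the bonds inherited from the two partners? There the calculation has a bond order of 1.26 for C3-S9, a bond order of 1.17 for S9-O2 and a bond order of 1.46 for C4-C6. How far has each new bond come? C3-C4 has covered 45% of the way to its product bond order, and O2-C6 has covered 21% of the way to its product bond order. On average the two forming bonds stand at 33% of their change in bond order. The blind forecast that the transition state would be early holds: the saddle point is early.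

What moves in the imaginary mode? Of the stretching of the two forming bonds in the imaginary mode, C3-C4 makes up 84%. Which way does charge travel? Partner B has given up 0.11 e of charge at the transition state, and partner A has taken up 0.11 e of charge at the transition state. The frontier orbitals come next: the gap from the HOMO of partner B to the LUMO of partner A at B3LYP-D3(BJ)/def2-SVP, 3.9 eV, is smaller than the gap from the HOMO of partner A to the LUMO of partner B at B3LYP-D3(BJ)/def2-SVP, 5.7 eV.

What remains to be known is the cost of reaching this geometry. The level is ωB97M-V/def2-TZVP//B3LYP-D3(BJ)/def2-SVP in the gas phase and the energies are given in free energy (low modes after Grimme, 1 atm), unless something else is named; a barrier is counted from the complex of the two partners. The split into deformation and attraction is a matter of electronic energy: the 13.1 kcal/mol of electronic energy to distort partner A, the 6.3 kcal/mol of electronic energy to distort partner B and the electronic interaction energy of -13.9 kcal/mol between them add up to the barrier of 5.5 kcal/mol in electronic energy above the separated molecules at B3LYP-D3(BJ)/def2-SVP in the gas phase. Over the whole step the calculation gives a reaction energy of -19.5 kcal/mol in free energy (low modes after Grimme, 1 atm) between the minima at the two ends of the path at ωB97M-V/def2-TZVP//B3LYP-D3(BJ)/def2-SVP in the gas phase. The climb itself comes out as a barrier of 25.3 kcal/mol in free energy (low modes after Grimme, 1 atm) above the complex of the two partners at ωB97M-V/def2-TZVP//B3LYP-D3(BJ)/def2-SVP in the gas phase. The blind forecast of 20.0 kcal/mol for the barrier in free energy (low modes after Grimme, 1 atm) above the complex of the two partners at ωB97M-V/def2-TZVP//B3LYP-D3(BJ)/def2-SVP in the gas phase lies 5.3 kcal/mol under the calculated value.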